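`CS[c:8]1cc[c:2]([O:1][CH2:6][CH:7]=[CH2:4])[cH:9][cH:3]1>>CS[C:8]1=[CH:3][C@@H:9]([CH2:4][CH:7]=[CH2:6])[C:2](=[O:1])C=C1`

On the way to the transition state, does the charge change most on the ether oxygen and its allyl methylene carbon, or on the ring carbon that receives the allyl group?

An allyl aryl ether with a methylthio group opposite the oxygen on the benzene ring turns into a cyclohexadienone that holds the allyl group on the ring carbon next to the carbonyl carbon. As drawn, C9-C4 forms and O1-C6 breaks.

Reactant end of the path, transition state, product end: in that order, the labelled atoms' IAO charges, at B3LYP-D3(BJ)/def2-SVP, in e: C9 -0.20, -0.16, -0.15; C2 0.19, 0.28, 0.35; O1 -0.33, -0.46, -0.42; C6 -0.04, -0.17, -0.30; C7 -0.13, -0.15, -0.12; C4 -0.29, -0.21, -0.22; C3 -0.16, -0.17, -0.16; C8 -0.12, -0.11, -0.12.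

O1 is the ether oxygen on the ring and C6 is the methylene carbon of the allyl group bonded to it; the calculation finds that on the way to the transition state C6 and O1 have become more negative by 0.13 e and 0.13 e: the two largest such shifts among the labelled atoms. By the transition state the larger part of the shift in charge on the labelled atoms has taken place.

The Wiberg bond orders (IAO basis, at B3LYP-D3(BJ)/def2-SVP) of the bonds that change, again at the reactant end of the path, the transition state and the product end: C9-C4 0.00, 0.32, 0.94; O1-C6 0.95, 0.24, 0.00; C2-O1 1.05, 1.48, 1.79; C6-C7 1.02, 1.54, 1.97; C9-C2 1.39, 1.17, 0.96; C7-C4 1.97, 1.43, 1.03; C9-C3 1.41, 1.29, 1.02; C3-C8 1.41, 1.51, 1.73.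

O1-C6 is the bond between the ether oxygen and the allyl group, and C9-C4 joins the ring carbon beside the oxygen-bearing carbon to the terminal alkene carbon of the allyl group. In the computed bond orders, of the bonds that form or break, O1-C6, which breaks, has come furthest at the transition state, 75% of its change in bond order, and C9-C4, which forms, least, 34%. In the mode that belongs to the single imaginary frequency of 321i cm-1 at the transition state, C9-C4 has the largest share of the stretching of the two forming and breaking bonds: 57%.

C6 sits between O1 and the middle allyl carbon C7, and O1 sits between C6 and the ring carbon C2. Added up over the changing bonds that end at one atom, the Wiberg orders at the reactant end of the path, at the transition state and at the product end come to: C6 (O1-C6 and C6-C7): 1.97, 1.78, 1.97, lowest at the transition state; O1 (O1-C6 and C2-O1): 2.00, 1.72, 1.79, at the transition state neither lowest nor highest by as much as 0.10.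

For this boat-shaped shift of the allyl group from O1 to C9, the computed transition state comes with a 44.4 kcal/mol barrier in electronic energy above the reactant at its lowest located minimum at ωB97M-V/def2-TZVP//B3LYP-D3(BJ)/def2-SVP in the gas phase.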